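A: First look at the structures: `c12n(ncn2)c(cc[n:8]1)-c1cc2c(CCCC2)cc1.C[CH2:4][Br:7]>>n1c2n(c(cc[n+:8]2[CH2:4]C)-c2ccc3CCCCc3c2)nc1.[Br-:7]`. The forecaster reasoned that two neutral partners would become a cation and an anion.

B: How is the step classed?

A: In kind, the step is an SN2 attack on an alkyl halide by a pyridine-type ring nitrogen.

B: What would offset the cost of separating those charges?

A: The forecaster reasoned that only the attraction within the forming ion pair would offset that cost.

B: And the attacking atom?

A: The forecaster argued that the lone pair of N8 would have clear access to C4. The forecaster thought the fused triazole ring would make N8 less nucleophilic than a simple pyridine.

B: What about the ethyl side?

A: The methyl group on C4 should hinder attack from the back side somewhat.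

B: Was anything expected to help?

A: The forecaster judged bromide a good leaving group. The forecaster expected the aryl group to donate a little and to help delocalise the positive charge. It reasoned that the large heterocycle would stabilise the charge well.

B: What look of the transition state was expected?

A: The forecaster pictured a late transition state with substantial charge separation. It expected the carbon-bromine bond to be stretched well beyond its normal length, and it expected the forming N8-C4 bond to be fairly short but clearly longer than the final bond.

B: Now the calculation. How large is the barrier?

A: The source of both geometries and energies is OrbMol v2, a neural network potential. Counting starts at the partners' complex, with gas-phase electronic energy, if nothing else is said. The step has a barrier of 35.8 kcal/mol. The blind forecast of 31.0 kcal/mol for the barrier came out 4.8 kcal/mol too low. The path was followed from one starting conformer.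

B: Take the forming bond, N8-C4.

A: The product has N8-C4 at 1.49 Å in the path's last minimum. The transition state shows an N8-C4 length of 1.92 Å at the transition state. The forecast of 2.00 Å for N8-C4 turned out 0.08 Å too long.

B: And how far has that bond come?

A: The charges and the Wiberg bond orders were computed with GFN2-xTB. The transition state has N8-C4 with a bond order of 0.44 at the transition state.

B: Now the bond that breaks, C4-Br7. How far has it gone?

A: The transition state has C4-Br7 with a bond order of 0.39.

B: And its lengths?

A: The reactant has a C4-Br7 separation of 1.96 Å at the path's start. The transition state shows a C4-Br7 length of 2.61 Å in the transition state. The guess of 2.58 Å for C4-Br7 came out 0.03 Å too short. The potential aims to copy ωB97M-V/def2-TZVPD.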